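`COC(=O)[C:9]1=[C:4](C(C)(C)C)[CH2:3][N:5]=[N:6][CH2:7]1`

Start with what is drawn. The reactant is a ring of six atoms. C3 and C7 are methylene carbons. C3 is bonded to N5 and to C4. C7 is bonded to N6 and to C9. N5 and N6 are joined by a double bond, and so are C9 and C4. C4 carries the tert-butyl group. C9 carries the ester group. So each methylene carbon sits next to a substituted ring carbon, and the two sides differ. Here is the step I have to run: `COC(=O)[C:9]1=[C:4](C(C)(C)C)[CH2:3][N:5]=[N:6][CH2:7]1>>COC(=O)[C:9]([C:4](C(C)(C)C)=[CH2:3])=[CH2:7].[N:5]#[N:6]`. As drawn, from left to right, this step is a retro-Diels-Alder loss of dinitrogen from a 3,6-dihydropyridazine to a diene. Two bonds break as drawn, C3-N5 and C7-N6. N5 and N6 leave as dinitrogen. C3-C4 rises to a double bond, C9-C7 rises to a double bond, N5-N6 rises to a triple bond, and C4-C9 drops to a single bond.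

Now the forecaster's reasoning. The forecaster reasoned that losing nitrogen from such a ring should be easy. It expected a barrier below those of ordinary ring-opening steps. The forecaster reasoned that C3-N5 would stretch ahead of C7-N6, since C3 would swing out from the tert-butyl group on C4 and flatten. It reasoned that the ester on C9 would do less for C7. The forecaster reasoned that a strongly exothermic step should have a transition state like the reactant, so it concluded that the transition state would be early. It expected one concerted event through one saddle, with no intermediate.

Now I walk the path. Barriers are counted from the minimum at the reactant end of the path; unless something else is named they are given in electronic energy, in the gas phase, at B3LYP-D3(BJ)/def2-SVP. The bond orders are of Wiberg's kind, in the IAO basis. I look at C3-N5 and C7-N6. At 1% of the stretch of the path in which the bonds change the electronic energy at B3LYP-D3(BJ)/def2-SVP in the gas phase is 4.8 kcal/mol above the minimum at the reactant end of the path, with C3-N5 at 1.56 Å (bond order 0.91), C7-N6 at 1.55 Å (0.91).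

How high is the saddle? The calculation finds a barrier in electronic energy above the minimum at the reactant end of the path at B3LYP-D3(BJ)/def2-SVP in the gas phase that comes to 14.0 kcal/mol. Beside it stands a barrier in electronic energy above the minimum at the reactant end of the path at ωB97M-V/def2-TZVP//B3LYP-D3(BJ)/def2-SVP in the gas phase that comes to 14.9 kcal/mol. The blind forecast of 27.0 kcal/mol for the barrier in electronic energy above the minimum at the reactant end of the path at B3LYP-D3(BJ)/def2-SVP in the gas phase came out 13.0 kcal/mol too high.

Where does the transition state lie? The transition state comes at 30% of the stretch of the path in which the bonds change. The blind forecast that the transition state would be early does not hold: judged by how far the bond changes have come, the transition state is central.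

Do C3-N5 and C7-N6 change one after the other? The forecast that C3-N5 would change before C7-N6 along the path does not hold: along the path C3-N5 and C7-N6 change together. C3-N5 and C7-N6 are about equally far along at the transition state.

Now the shape of the path. The blind forecast that the path would run in one stage holds: the path has a single stage.

I read C3-N5 and C7-N6 again. At 97% of the stretch of the path in which the bonds change the electronic energy at B3LYP-D3(BJ)/def2-SVP in the gas phase is 15.3 kcal/mol below the minimum at the reactant end of the path, with C3-N5 at 2.51 Å (bond order 0.05), C7-N6 at 2.52 Å (0.05). At 97% of that stretch the path is not yet at its end: the energy there lies 16.9 kcal/mol above the minimum at the product end of the path. The calculation gives a reaction energy in electronic energy between the minima at the two ends of the path at B3LYP-D3(BJ)/def2-SVP in the gas phase that comes to -32.2 kcal/mol. On the same geometries the more reliable ωB97M-V/def2-TZVP gives this step a reaction energy of -38.1 kcal/mol.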